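`COC(=O)[N:1]=[N+:7]=[N-:8].C[CH:2]=[CH2:6]`

What does exchanging the one group on C2 do to the barrier and to the transition state of this ring closure? The single change is that group: methyl in `C=CC`, nitro in `C=C[N+](=O)[O-]`. The other reactant, `COC(=O)N=[N+]=[N-]`, is common to both members. The methyl member is drawn as `COC(=O)[N:1]=[N+:7]=[N-:8].C[CH:2]=[CH2:6]>>COC(=O)[N:1]1[N:7]=[N:8][C@H:2](C)[CH2:6]1`, and the nitro member is drawn with the same labels. In each, N1-C6 forms and N8-C2 forms. The product ring has five atoms: N1, N7, N8, C2 and C6. The varied group therefore sits directly on a reacting atom, C2, which takes on a new bond, and C6 is its neighbour.

Three questions are open. How high is each barrier? How long is each new bond at the transition state? What charge sits on the reacting atoms?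

The level is ωB97M-V/def2-TZVP//B3LYP-D3(BJ)/def2-SVP in the gas phase, the energies are given in electronic energy and a barrier is counted from the separated molecules, unless something else is named. In the calculation, from the methyl member to the nitro member the barrier in electronic energy above the separated molecules at ωB97M-V/def2-TZVP//B3LYP-D3(BJ)/def2-SVP in the gas phase goes down by 2.9 kcal/mol, from 21.1 kcal/mol to 18.2 kcal/mol. Alongside this, the barrier in electronic energy above the separated molecules at B3LYP-D3(BJ)/def2-SVP in the gas phase for the methyl member, 13.9 kcal/mol, is higher than that for the nitro member, 11.7 kcal/mol.

The charges are IAO charges and the bond orders are of Wiberg's kind, in the IAO basis, at B3LYP-D3(BJ)/def2-SVP. As for the position of the saddle point on the path, the transition state is early in both members.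

The group stands on C2. The bond to ask about now is N8-C2. In the optimised structures, N8-C2 at the transition state of the nitro member, 2.25 Å, is longer than that bond at the transition state of the methyl member, 2.15 Å. For the second new bond, N1-C6 at the transition state of the nitro member, 2.03 Å, is shorter than that bond at the transition state of the methyl member, 2.17 Å. Within the methyl member, N1-C6 at the transition state of the methyl member, 2.17 Å, and N8-C2, 2.15 Å, are about the same. Within the nitro member, N8-C2 at the transition state of the nitro member, 2.25 Å, is longer than N1-C6, 2.03 Å.

Now the charges, beginning with the carbon that bears the group: the charge on C2 at the transition state of the methyl member, -0.12 e, and that at the transition state of the nitro member, -0.14 e, are about the same. At the nitrogen that bonds to C6, the charge on N1 at the transition state of the nitro member, -0.19 e, is more positive than that at the transition state of the methyl member, -0.22 e.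

Where does the step end? As computed, the reaction energy in electronic energy between the separate, relaxed molecules of the two sides at ωB97M-V/def2-TZVP//B3LYP-D3(BJ)/def2-SVP in the gas phase for the nitro member, -28.4 kcal/mol, is higher than that for the methyl member, -32.2 kcal/mol.

What of N8, the nitrogen that bonds to C2? Here the charge on N8 at the transition state of the nitro member, -0.09 e, is more positive than that at the transition state of the methyl member, -0.13 e.

Does the barrier go with the charge on N8?

In this pair the lower barrier in electronic energy above the separated molecules at ωB97M-V/def2-TZVP//B3LYP-D3(BJ)/def2-SVP in the gas phase goes with the less negative charge on N8 at the transition state.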